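Start with what hangs on the reacting atoms. The reaction as drawn is `CC(=O)[C:1]#[N+:7][O-:5].CC(C)(Br)[CH:3]=[O:2]>>CC(=O)[C:1]1=[N:7][O:5][C@H:3](C(C)(C)Br)[O:2]1`. On the left, C1 carries an acetyl group and is triple-bonded to N7, and N7 carries O5, with a formal plus on nitrogen and a formal minus on oxygen. C3 is an aldehyde carbon, double-bonded to O2, and its neighbour is a carbon bearing bromine and two methyl groups. Partner A is `CC(=O)[C:1]#[N+:7][O-:5]`, which bears C1, O5 and N7, and partner B is `CC(C)(Br)[CH:3]=[O:2]`, which bears O2 and C3. As drawn, from left to right, this step is a 1,3-dipolar cycloaddition of a nitrile oxide to a carbonyl group.

Reading across the arrow, C1-O2 forms and O5-C3 forms, and these two new bonds close a five-membered ring running through C1, N7, O5, C3 and O2. C1-N7 goes from a triple bond to a double bond, and O2-C3 drops to a single bond. The acetyl group and the bromine-bearing carbon stay outside the ring.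

That leaves some open questions. Does the path stop at an intermediate on the way? How long are the two new bonds at the saddle point? Which partner hands over charge? How high is the climb, and where does the step end?

By bond order is meant the Wiberg bond order in the IAO basis, by charge the IAO charge, at B3LYP-D3(BJ)/def2-SVP. The path runs in one stage, and the saddle point is early. The optimised saddle point has C1-O2 at 1.92 Å and O5-C3 at 2.17 Å at the transition state. For comparison, the finished ring has C1-O2 at 1.36 Å at the product end of the path and O5-C3 at 1.44 Å. Back on the saddle point, the calculation has a C1-O2 bond order of 0.34 at the transition state and an O5-C3 bond order of 0.28. How far has each new bond come? C1-O2 has made 32% of its change in bond order, and O5-C3 has made 30% of its change in bond order. C1-O2 and O5-C3 are about equally far along at the transition state. The old bonds in that structure stand at a C1-N7 bond order of 2.06 at the transition state and an O2-C3 bond order of 1.55.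

Which partner hands over charge at the saddle point? Partner A has given up 0.04 e of charge at the transition state, and partner B has taken up 0.04 e of charge at the transition state. And which pair of frontier orbitals lies closer? The gap from the HOMO of partner B to the LUMO of partner A at B3LYP-D3(BJ)/def2-SVP, 5.1 eV, is smaller than the gap from the HOMO of partner A to the LUMO of partner B at B3LYP-D3(BJ)/def2-SVP, 6.0 eV.

Now the height of the climb. What follows is electronic energy at ωB97M-V/def2-TZVP on geometries from B3LYP-D3(BJ)/def2-SVP in the gas phase wherever nothing else is named, with each barrier counted from the separated molecules. For this step the calculation has a barrier in electronic energy above the separated molecules at ωB97M-V/def2-TZVP//B3LYP-D3(BJ)/def2-SVP in the gas phase that comes to 9.9 kcal/mol. What does a solvent field do? Going from the gas phase to the SMD (solvation model based on density) continuum model of acetonitrile at B3LYP-D3(BJ)/def2-SVP, in electronic energy, raises the barrier, counted from the separated molecules, by 3.3 kcal/mol. The step closes with a reaction energy in electronic energy between the separate, relaxed molecules of the two sides at ωB97M-V/def2-TZVP//B3LYP-D3(BJ)/def2-SVP in the gas phase that comes to -41.8 kcal/mol.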